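Look at the left side of `C[N+:3](=[CH2:1])[CH-:4]/[CH:2]=[C:10](/C(F)(F)F)[CH3:6]>>C[N:3]([CH3:1])/[CH:4]=[CH:2]\[C:10](C(F)(F)F)=[CH2:6]`. N3 carries a methyl group and the formal plus charge; it is joined doubly to the methylene end C1 and singly to C4, which bears the formal minus charge. C4 is bonded to C2, and C2 is joined doubly to C10. C10 carries a trifluoromethyl group and the methyl carbon C6, which holds H6.

The step drawn here, read from left to right, is a [1,6] shift of hydrogen from a methyl group, cis to the dipole on the far carbon of the vinyl group, to the methylene end of a vinyl azomethine ylide, giving an N-methyl-1-aminodiene.

H6-C6 breaks and H6-C1 forms, and C1 becomes the second methyl group on nitrogen. Along the chain, C6-C10 rises to a double bond, C2-C4 rises to a double bond, C10-C2 drops to a single bond and N3-C1 drops to a single bond.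

How long are the two bonds to H6 at the saddle point? The optimised structure has a single imaginary frequency of 927i cm-1 and lengths of 1.50 Å for H6-C1 and 1.28 Å for H6-C6 at the transition state. For scale, the calculation has H6-C6 measuring 1.12 Å at the reactant end of the path and H6-C1 measuring 1.11 Å at the product end of the path.

Has one bond come further than the other? By bond order is meant the Wiberg bond order in the IAO basis, by charge the IAO charge, at B3LYP-D3(BJ)/def2-SVP. The two bonds to H6 show a bond order of 0.36 for H6-C1 at the transition state and a bond order of 0.57 for H6-C6. H6-C1 has made 35% of its change in bond order, and H6-C6 has made 37% of its change in bond order. H6-C6 and H6-C1 are about equally far along at the transition state.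

Where on the way from reactant to product does that put the structure, and does the path pass through anything on the way? This is an early transition state, and the path runs in one stage.

Does H6 pick up charge on its way across? The computed values are 0.13 e on H6 at the reactant end of the path and 0.13 e on H6 at the transition state.

Now the cost of the move. Unless the sentence names something else, read every energy as free energy (low modes after Grimme, 1 M) at ωB97M-V/def2-TZVP on geometries from B3LYP-D3(BJ)/def2-SVP in the gas phase and every barrier as measured from the reactant at its lowest located minimum. The calculation gives a barrier of 8.0 kcal/mol in free energy (low modes after Grimme, 1 M) above the reactant at its lowest located minimum at ωB97M-V/def2-TZVP//B3LYP-D3(BJ)/def2-SVP in the gas phase.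

Does a polar liquid around the ylide shift that picture? At B3LYP-D3(BJ)/def2-SVP, in electronic energy, the SMD (solvation model based on density) continuum model of acetonitrile in place of the gas phase moves the barrier, counted from the reactant at its lowest located minimum, by 1.0 kcal/mol: the two values count as about the same.

And where does the step end? The product lies at a reaction energy of -20.5 kcal/mol in free energy (low modes after Grimme, 1 M) between the reactant and the product, each at its lowest located minimum at ωB97M-V/def2-TZVP//B3LYP-D3(BJ)/def2-SVP in the gas phase.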